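`C=[C:8]=[CH2:3].N=[C:2]=[O:7]`

Which bonds have to be made and broken among C2, C3, O7 and C8 in `C=[C:8]=[CH2:3].N=[C:2]=[O:7]>>[H]/N=[C:2]1\[O:7][C:8](=C)[CH2:3]1`? A carbon-carbon bond forms, a carbon-oxygen bond forms, a carbon-carbon double bond becomes a single bond and a carbon-oxygen double bond becomes a single bond: this pattern the step shares with the other members of its class, steps that start from two molecules, all from a public data set, all recomputed alike. Membership goes by the changing bonds and by which of them share an atom, not by what else the molecules bear; the largest member has 10 non-hydrogen atoms.

What are the two molecules? One is allene, three carbons in a row joined by two double bonds. Its central carbon is C8, one methylene end is C3, and the other methylene end carries no label. The other molecule is isocyanic acid. Its central carbon is C2, double-bonded on one side to O7 and on the other to a nitrogen that bears one hydrogen.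

Which atoms meet? The end carbon C3 meets C2, and the central carbon C8 meets O7: C3-C2 forms and C8-O7 forms. Each molecule contributes one double bond. In the allene, C3-C8 drops to a single bond; in the isocyanic acid, C2-O7 drops to a single bond.

What is new in the product? It has a four-membered ring of C2, C3, C8 and O7. C2 now bears the nitrogen by a double bond outside the ring, C8 bears the unlabelled methylene carbon the same way, C3 is a ring methylene, and O7 is a ring oxygen between C2 and C8.

On geometries from B3LYP-D3(BJ)/def2-SVP throughout: electronic energies in the gas phase, with barriers from the separated molecules. Between B3LYP/def2-SVP and B3LYP-D3(BJ)/def2-SVP this step's barrier moves by -3.7 kcal/mol: from 55.1 kcal/mol to 51.4 kcal/mol. In its class, 193 steps computed alike, the same change comes to -5.7 kcal/mol in the median and to between -7.1 kcal/mol and -4.8 kcal/mol in eight of ten: this step lies over the upper end of that span. Take the barrier at B3LYP/def2-SVP of a next step computed alike and add the median of its class; the barrier at B3LYP-D3(BJ)/def2-SVP should lie within 1.4 kcal/mol of that: the sum lay that near in eight of ten or more of the steps counted. This step's own two misses: 3.7 kcal/mol with nothing added, 2.0 kcal/mol with the median added (49.4 kcal/mol against 51.4 kcal/mol); the second is outside the allowance. This step is one of the 193 steps counted.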